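What did the forecaster have in front of it? Two drawn molecules, the list of bonds that change, and the question. It had no geometry, no energy and no charge. I start where it started.

I name the players. In the terms I will use, partner A is `C[CH2:7][CH3:2]`, which bears H2, C2, H7 and C7, and partner B is `C=C(C)[C:5](=[O:3])O`, which bears O3 and C5. The whole step is `C=C(C)[C:5](O)=[O:3].C[CH2:7][CH3:2]>>C[CH:7]=[CH2:2].C=C(C)[CH:5](O)[OH:3]`.

I read the drawing. H2 sits on the methyl carbon C2. H7 sits on the neighbouring carbon C7. On the other molecule, C5 is the acid carbon and O3 its doubly bonded oxygen. C2-H2 breaks and H2-O3 forms. C7-H7 breaks and H7-C5 forms. Two bonds break, two bonds form. C7-C2 rises to a double bond. C5-O3 drops to a single bond. The products are `[CH2:2]=[CH:7]C` and `C=C(C)[CH:5](O)[OH:3]`. Counting round C2, H2, O3, C5, H7 and C7, the reacting atoms form a ring of six atoms.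

Now the forecast. The forecaster reasoned that giving up two alkane bonds to hydrogen and a carbonyl pi bond for an O-H bond, a new C-H bond and an alkene pi bond should cost energy. It thought that losing the conjugation between the carbonyl and the vinyl group would add to that cost. From an energy-consuming step the forecaster inferred that the transition state would be late. It expected both moving hydrogens to stand closer to their new atoms than to their old ones. For C2-H2 the forecaster pictured a bond stretched beyond its normal length. The contact of H2 with O3 should, it thought, already be close to a finished bond. On the height, the forecaster argued that two strong bonds would have to stretch at once with no radical or ionic help. It expected the secondary carbon C7 to ease matters only slightly.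

I turn to the calculation, geometry before energy. I take the breaking bond on the methyl end. The optimised reactant has C2-H2 measuring 1.10 Å at the reactant end of the path. The saddle point shows C2-H2 measuring 1.42 Å at the transition state. On that stretch, the forecast of 1.40 Å for C2-H2 was 0.02 Å too short, which counts as a hit.

Next, the oxygen end of the same hydrogen. At the saddle point I find H2-O3 measuring 1.18 Å, and the finished bond is H2-O3 measuring 0.97 Å at the product end of the path. The blind forecast of 1.20 Å for H2-O3 at the transition state was 0.02 Å too long, which counts as a hit.

The other hydrogen gets a look too. The computed structure has C7-H7 measuring 1.43 Å and H7-C5 measuring 1.28 Å.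

How far has each bond come? I need a convention here: charges are IAO charges and bond orders are Wiberg bond orders in the IAO basis, at B3LYP-D3(BJ)/def2-SVP. With that fixed, C2-H2 stands at 60% of its change in bond order at the transition state, and H2-O3 stands at 59% of its change in bond order. For the second hydrogen, C7-H7 stands at 60% of its change in bond order, and H7-C5 stands at 58% of its change in bond order. Over the set, the four forming and breaking bonds have made 59% of their change in bond order on average. The same analysis returns a synchronicity of 0.99 at the transition state. As for the course of the path, the path runs in one stage.

That brings me to the place of the saddle point. The blind forecast that the transition state would be late does not hold: the saddle point is central.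

Does charge move between the molecules? In the calculation, partner A has given up 0.30 e of charge at the transition state.

Only the energy is left. A convention again: energies are given in electronic energy at M06-2X/def2-TZVP//B3LYP-D3(BJ)/def2-SVP in the gas phase, unless something else is named, and a barrier is counted from the separated molecules. I take the balance of the step, which comes out as a reaction energy of 30.0 kcal/mol in electronic energy between the separate, relaxed molecules of the two sides at M06-2X/def2-TZVP//B3LYP-D3(BJ)/def2-SVP in the gas phase. Two other levels give me a spread for the climb. One yields a 57.9 kcal/mol barrier in electronic energy above the separated molecules at B3LYP-D3(BJ)/def2-SVP in the gas phase. Another yields a 64.4 kcal/mol barrier in electronic energy above the separated molecules at ωB97M-V/def2-TZVP//B3LYP-D3(BJ)/def2-SVP in the gas phase. The value I commit to is a 62.8 kcal/mol barrier in electronic energy above the separated molecules at M06-2X/def2-TZVP//B3LYP-D3(BJ)/def2-SVP in the gas phase. For the height, the blind forecast of 63.0 kcal/mol for the barrier in electronic energy above the separated molecules at M06-2X/def2-TZVP//B3LYP-D3(BJ)/def2-SVP in the gas phase was 0.2 kcal/mol too high, which counts as a hit.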